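What does one methyl group on the diene change when it closes a ring with this aldehyde?

Let us begin with the drawing, before any energy: `C/[CH:6]=[CH:1]/[CH:8]=[CH2:2].Brc1ccc(C[CH:4]=[O:5])cc1>>C[C@@H:6]1[CH:1]=[CH:8][CH2:2][C@H:4](Cc2ccc(Br)cc2)[O:5]1`. In the methyl member the diene `[CH2:2]=[CH:8]/[CH:1]=[CH:6]/C` carries the methyl group directly on C6, an atom that gains a bond. C2, at the other end of the diene, is a bare methylene end. The aldehyde `[O:5]=[CH:4]Cc1ccc(Br)cc1` has a hydrogen and a bromobenzyl group on C4. The hydrogen member meets the same aldehyde with the diene `[CH2:2]=[CH:8][CH:1]=[CH2:6]`, where a hydrogen stands on C6 in place of the methyl group. Nothing else differs between the two.

In both members two bonds form, C2-C4 and C6-O5, and the product ring holds six atoms. C4-O5 drops to a single bond, C8-C1 rises to a double bond, and C2-C8 and C1-C6 drop to single bonds.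

Now, what might one foresee from these structures alone? The forecaster reasoned that a methyl group on a diene end would raise the diene's highest occupied orbital. It reasoned that C2 would become the more nucleophilic end, and that this end would attack the carbonyl carbon C4. The methyl group was thought to sit where the weaker carbon-oxygen bond forms, so it should cost little there. The forecaster concluded that the methyl member would have the lower barrier; it guessed a figure for the gap too.

Energies are given in electronic energy at ωB97M-V/def2-TZVP//B3LYP-D3(BJ)/def2-SVP in the gas phase and a barrier is counted from the separated molecules, unless something else is named. On the direction of the effect, the blind forecast that the methyl member would have the lower barrier holds: the barrier in electronic energy above the separated molecules at ωB97M-V/def2-TZVP//B3LYP-D3(BJ)/def2-SVP in the gas phase for the hydrogen member, 23.8 kcal/mol, is higher than that for the methyl member, 19.9 kcal/mol. Concerning the size of the gap, the blind forecast of 1.5 kcal/mol for the gap by which the methyl member would lie below the other, both barriers taken in electronic energy above the separated molecules at ωB97M-V/def2-TZVP//B3LYP-D3(BJ)/def2-SVP in the gas phase, came out 2.4 kcal/mol too small. In the calculation, the barrier in electronic energy above the separated molecules at ωB97M-V/def2-TZVP//B3LYP-D3(BJ)/def2-SVP in the gas phase of the methyl member lies 3.9 kcal/mol below that of the hydrogen member.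

Next, look at each transition state in turn. The bond orders are of Wiberg's kind, in the IAO basis and the charges are IAO charges, at B3LYP-D3(BJ)/def2-SVP. Start at the atom that carries the group: the charge on C6 at the transition state of the methyl member, 0.03 e, is more positive than that at the transition state of the hydrogen member, -0.13 e. Across the forming bond C6-O5 stands its partner, and the charge on O5 at the transition state of the methyl member, -0.49 e, is more negative than that at the transition state of the hydrogen member, -0.46 e. Now take in the remaining atoms and both forming bonds: the two members are about the same in the share of its change in bond order that C2-C4 has made, the share of its change in bond order that C6-O5 has made, the charge on C2 and the charge on C4, all at the transition state. Within the methyl structure, C2-C4 is further along than C6-O5 at the transition state of the methyl member. Along the path, the transition state is central in both members.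

Where does the step end? At the product side, the reaction energy in electronic energy between the separate, relaxed molecules of the two sides at ωB97M-V/def2-TZVP//B3LYP-D3(BJ)/def2-SVP in the gas phase for the methyl member, -30.2 kcal/mol, is lower than that for the hydrogen member, -28.8 kcal/mol. Finally, compare the barriers at the level of the geometries: the barrier in electronic energy above the separated molecules at B3LYP-D3(BJ)/def2-SVP in the gas phase for the methyl member, 13.8 kcal/mol, is lower than that for the hydrogen member, 17.4 kcal/mol.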